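The (trimethylsilyl)methyl member: `C[Si](C)(C)C[C:8]1=[CH:1][C@H:2](C)[O:5]1>>C[Si](C)(C)C[C:8](/[CH:1]=[CH:2]/C)=[O:5]`

The tert-butoxy member: `CC(C)(C)O[C:8]1=[CH:1][C@H:2](C)[O:5]1>>CC(C)(C)O[C:8](/[CH:1]=[CH:2]/C)=[O:5]`

The two reactions shown share their class: either one, taken from left to right as drawn, is a four-electron ring opening of a 2H-oxete.

Same core in both: the left-hand side is a four-membered ring with one oxygen, one carbon-carbon double bond and a methyl group on the saturated ring carbon. Going round the ring, O5 is bonded to C2 and C8, C8 is double-bonded to C1, and C1 is single-bonded to C2, the carbon with the methyl. The right-hand side is an open chain: O5 stands as a carbonyl oxygen on C8, and C1 and C2 share a trans double bond. Bond changes, the same for both members: O5-C2 breaks, O5-C8 rises to a double bond, C1-C2 rises to a double bond, and C8-C1 drops to a single bond.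

The one changed group is the substituent on C8. In the (trimethylsilyl)methyl member, a methylene carbon is bonded to C8 and carries a silicon with three methyl groups. In the tert-butoxy member, an oxygen is bonded to C8 and carries a tert-butyl group. On both sides the group stands directly on C8, an atom whose bonds change, and next to O5 and C1. The right-hand side is therefore a ketone in the (trimethylsilyl)methyl member and an ester in the tert-butoxy member.

In the solvent model no structure is relaxed again: reactants and products stand as optimised in the gas phase; reaction energies are ranked with their signs, the more negative being the lower, and not ranked at 1.0 kcal/mol or less apart; only the medium changes; the reaction energies stay electronic and at B3LYP-D3(BJ)/def2-SVP; both reaction energies are defined alike: the difference between the reactant and the product, each at its lowest located minimum, with the left-hand side subtracted.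

The (trimethylsilyl)methyl member's reaction energy in the gas phase amounts to -28.2 kcal/mol, the tert-butoxy member's to -41.9 kcal/mol: a difference of 13.7 kcal/mol, and the tert-butoxy member lies lower.

In a conductor-like polarizable continuum model of toluene the reaction energy of the (trimethylsilyl)methyl member is -29.3 kcal/mol and that of the tert-butoxy member -42.4 kcal/mol; the tert-butoxy member's reaction energy is the lower of the two, by 13.1 kcal/mol.

The difference, the tert-butoxy member's reaction energy less the (trimethylsilyl)methyl member's, is itself a reaction energy: that of a formal exchange, the tert-butoxy member's reaction run forwards and the (trimethylsilyl)methyl member's run backwards.

The step from the gas phase to the conductor-like model of toluene changes the reaction energy of the (trimethylsilyl)methyl member by -1.1 kcal/mol and that of the tert-butoxy member by -0.5 kcal/mol; the difference was -13.7 kcal/mol and becomes -13.1 kcal/mol: a change of 0.6 kcal/mol.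

In this class, where 368 pairs of 264 reactions are counted, 0.3 kcal/mol is the median size of a difference's change, 0.5 kcal/mol that of a reaction energy's shift; in eight pairs out of ten the change is 0.6 kcal/mol or less; a lower member is named in the gas phase in 303 pairs; in the conductor-like model of toluene that member stays lower in 295, gives way in none, and the call is too close in 8; that count includes this pair.

If the pair is a new one of this class, take the difference in the conductor-like model of toluene to be its value in the gas phase: within 0.6 kcal/mol of that value eight times out of ten; the lower member stays the lower in 295 of 303 pairs that can be ranked; for a single reaction energy the median shift is 0.5 kcal/mol, above the difference's 0.3 kcal/mol yet under two times that; what is measured is the change of medium, not the error of the continuum model.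

This pair's own difference changes by 0.6 kcal/mol between the two settings, within the rule's 0.6 kcal/mol; in the gas phase as in the conductor-like model of toluene, the lower reaction energy belongs to the tert-butoxy member.

How often such an estimate holds was counted on some computed cases of the class; for further cases it may hold less often.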